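`C[c:10]1[n:3][n:5][cH:7][n:4][n:11]1.C[C:2]#[C:8]Br>>C[C@:10]12[N:3]=[N:5][C@H:7]([N:4]=[N:11]1)[C:2](C)=[C:8]2Br`

`C[c:10]1[n:3][n:5][cH:7][n:4][n:11]1.CC[C:8]#[C:2]C>>CC[C:8]1=[C:2](C)[C@H:7]2[N:5]=[N:3][C@:10]1(C)[N:11]=[N:4]2`

Read from left to right, both reactions drawn here are of one class: each is a Diels-Alder reaction of an azine with an alkyne.

The bromo member and the ethyl member share one azine, a six-membered ring of four nitrogen atoms and two carbon atoms. C10 bears a methyl group and C7 a hydrogen atom; these two carbons stand opposite each other in the ring, with N3 and N5 on one side and N11 and N4 on the other. Both alkynes also carry a methyl group on C2. The alkyne of the bromo member is `C[C:2]#[C:8]Br`, and that of the ethyl member is `C[C:2]#[C:8]CC`. In both members, C10-C8 forms and C7-C2 forms, two new carbon-carbon bonds, and no bond breaks as drawn. C8-C2, triple in the alkyne, is drawn double in the product. N3-N5 and N11-N4 are also drawn double there, while C10-N3, C10-N11, N4-C7 and N5-C7 are drawn single. The one group that is changed stands on C8: a bromine atom in the bromo member, an ethyl group in the ethyl member. It sits directly on an atom that gains a bond. Each product is bicyclic, with C10 and C7 as bridgeheads joined by three bridges of two atoms each: N3-N5, N11-N4 and C8-C2.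

The kind of energy and the medium stay the same throughout: electronic energy, in the gas phase; the zero of both barriers is the separated molecules; the energies at both levels rest on the geometries optimised at B3LYP-D3(BJ)/def2-SVP; two barriers that lie 1.0 kcal/mol or less apart count as too close to call.

At B3LYP-D3(BJ)/def2-SVP the barrier is 15.9 kcal/mol for the bromo member and 15.0 kcal/mol for the ethyl member; with 0.9 kcal/mol between the two, the barriers are too close to call.

At ωB97M-V/def2-TZVP the calculation gives 20.2 kcal/mol for the bromo member and 19.0 kcal/mol for the ethyl member, a gap of 1.2 kcal/mol with the ethyl member as the lower.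

From B3LYP-D3(BJ)/def2-SVP to ωB97M-V/def2-TZVP the bromo member's barrier moves by +4.3 kcal/mol and the ethyl member's by +4.0 kcal/mol; the gap, the ethyl member's barrier less the bromo member's, goes from -0.9 kcal/mol to -1.2 kcal/mol: a move of 0.3 kcal/mol.

Taking the counted pairs of the class together, 150 pairs of 119 reactions, a single barrier moves by a median of 4.1 kcal/mol, the gap of a pair by a median of 0.5 kcal/mol, signs left aside; eight of ten gaps stay within 1.2 kcal/mol; of the 74 pairs whose gap is called at B3LYP-D3(BJ)/def2-SVP, the order at ωB97M-V/def2-TZVP is the same in 60, the reverse in none and too close to call in 14; the class's count takes in this pair too.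

When a further pair of the class is taken up, the gap at ωB97M-V/def2-TZVP is estimated as the gap at B3LYP-D3(BJ)/def2-SVP, plus or minus 1.2 kcal/mol in eight cases of ten; a single barrier is another matter: its median move, 4.1 kcal/mol, is at least twice the gap's, 0.5 kcal/mol; these numbers leave aside how near either level comes to the truth.

Here the gap moves by 0.3 kcal/mol, which is within the allowance of 1.2 kcal/mol; at B3LYP-D3(BJ)/def2-SVP the two are too close to call; at ωB97M-V/def2-TZVP the ethyl member has the lower barrier.

How often such an estimate holds was counted on some computed cases of the class; for further cases it may hold less often.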